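When ethene hands two hydrogens to ketene, how evenly are the two transfers shared at the saddle point? The reactants are `O=[C:8]=[CH2:4]` and `[CH2:7]=[CH2:1]`, the products `O=[CH:8][CH3:4]` and `[CH:7]#[CH:1]`. Reading the labels, each carbon of ethene gives up one hydrogen. H7 sits on C7 in the reactant and on the methylene carbon C4 in the product, where that carbon has become a methyl group. H1 sits on C1 in the reactant and on the carbonyl carbon C8 in the product, where it is the aldehyde hydrogen. Four bonds to hydrogen therefore change: C4-H7 forms, C8-H1 forms, C7-H7 breaks and C1-H1 breaks. The carbon skeletons adjust as well: C1-C7 is drawn double in ethene and triple in ethyne, and C4-C8 drops to a single bond. The atoms C4, H7, C7, C1, H1 and C8 close a ring of six at the transition state. The two receiving carbons differ in their surroundings. C8 carries the oxygen, whereas C4 carries only two hydrogens.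

How do the four distances to hydrogen compare at the saddle point? For the hydrogen H7 the calculation gives C4-H7 at 1.23 Å at the transition state and C7-H7 at 1.62 Å. For the hydrogen H1 it gives C8-H1 at 1.52 Å and C1-H1 at 1.24 Å. Distances alone do not say what share of its change a bond has made, and bond orders serve for that; bond orders are Wiberg bond orders in the IAO basis and charges are IAO charges, at B3LYP-D3(BJ)/def2-SVP on the data set's geometries. Within the transfer of H7, C4-H7 has made 68% of its change in bond order at the transition state, and C7-H7 has made 70% of its change in bond order. Within the transfer of H1, C8-H1 has made 34% of its change in bond order, and C1-H1 has made 36% of its change in bond order. Set against each other, C4-H7 is further along than C8-H1 at the transition state, and C7-H7 is further along than C1-H1 at the transition state. Where does the charge sit on the two receiving carbons? The calculation gives a charge of -0.46 e on C4 at the transition state and a charge of 0.37 e on C8. The carbon skeletons show a C1-C7 bond order of 2.30 and a C4-C8 bond order of 1.22. Does the saddle point look like either side? Averaged over both transfers, the four forming and breaking bonds have made 52% of their change in bond order on average, and this is a central transition state.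

How high is the barrier for breaking two bonds between vinylic carbon and hydrogen in one step? For the energies, what follows is electronic energy at B3LYP-D3/TZVP in the gas phase wherever nothing else is named, with each barrier counted from the separate reactants, each as the data set optimised it on its own. The energies are the RGD1 data set's own, at B3LYP-D3/TZVP; the set assigned the saddle point to this reaction with a trained classifier and reports no path followed from it at a DFT level; bond orders and charges are ours, at B3LYP-D3(BJ)/def2-SVP on the data set's geometries. The calculation gives a 68.0 kcal/mol barrier in electronic energy at B3LYP-D3/TZVP in the gas phase (above the separate reactants, each as the data set optimised it on its own). For the two sides it gives a reaction energy of 17.5 kcal/mol in electronic energy at B3LYP-D3/TZVP in the gas phase (between the molecules of the two sides, each as the data set optimised it on its own). The back reaction, in which acetaldehyde returns both hydrogens to ethyne, has a reverse barrier of 50.5 kcal/mol in electronic energy at B3LYP-D3/TZVP in the gas phase (above the separate products, each as the data set optimised it on its own).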